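Student: When somebody quotes the barrier of this hydrogen shift, which number is meant?

Start with the drawing, `CO[C:2](=[CH2:4])/[CH:7]=[CH:5]\[CH3:9]>>CO/[C:2]([CH3:4])=[CH:7]/[CH:5]=[CH2:9]`. A methoxy group sits on C2, and C2 carries the terminal methylene C4. At the other end of the chain, C9 is a methyl carbon attached to C5, and it holds H9. In the step, H9-C9 breaks and H9-C4 forms. C9-C5 rises to a double bond and C7-C2 rises to a double bond, while C5-C7 drops to a single bond and C2-C4 drops to a single bond. The product is `C=C/C=C(\C)OC`.

What would one expect from the structures alone? The forecaster pictured a single pericyclic step through a cyclic six-membered transition structure, with H9 bridging the two terminal carbons. It reasoned that the old bond to hydrogen should be partly broken while the new one would be only partly made, so the climb was expected to be costly. The forecaster thought that donation from the methoxy group should ease the shift somewhat. It also reasoned that the lowest reactant minimum would be the s-trans form, so that extra energy would be needed to reach the s-cis shape. For the reaction energy, the forecaster argued that the additional substituent on the product's enol ether should outweigh the lost substitution at the other end, so it expected a small release of energy.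

Now a convention is needed: energies are given in electronic energy at ωB97M-V/def2-TZVP//B3LYP-D3(BJ)/def2-SVP in the gas phase, unless something else is named, and a barrier is counted from the reactant at its lowest located minimum. Counted that way, the calculation gives a barrier of 39.0 kcal/mol in electronic energy above the reactant at its lowest located minimum at ωB97M-V/def2-TZVP//B3LYP-D3(BJ)/def2-SVP in the gas phase. On the height: the blind forecast of 33.0 kcal/mol for the barrier in electronic energy above the reactant at its lowest located minimum at ωB97M-V/def2-TZVP//B3LYP-D3(BJ)/def2-SVP in the gas phase came out 6.0 kcal/mol too low.

The starting point of the count is the next thing to look at. Following the path back from the saddle point leads to a minimum of its own, and from there the calculation gives a barrier of 35.3 kcal/mol in electronic energy above the minimum at the reactant end of the path at ωB97M-V/def2-TZVP//B3LYP-D3(BJ)/def2-SVP in the gas phase.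

Then the level of theory. Keeping the structure fixed, on this one geometry the barrier in electronic energy above the reactant at its lowest located minimum in the gas phase comes to 35.8 kcal/mol at B3LYP-D3(BJ)/def2-SVP, 38.7 kcal/mol at M06-2X/6-31G(d), 34.1 kcal/mol at PBE0-D3(BJ)/def2-SVP, 38.4 kcal/mol at ωB97X-D/def2-TZVP and 39.0 kcal/mol at ωB97M-V/def2-TZVP. Against the geometry's own level, the calculation finds that going from B3LYP-D3(BJ)/def2-SVP to M06-2X/6-31G(d)//B3LYP-D3(BJ)/def2-SVP, in electronic energy in the gas phase, raises the barrier by 2.9 kcal/mol. Likewise, going from B3LYP-D3(BJ)/def2-SVP to ωB97X-D/def2-TZVP//B3LYP-D3(BJ)/def2-SVP, in electronic energy in the gas phase, raises the barrier by 2.7 kcal/mol. In the remaining case, going from B3LYP-D3(BJ)/def2-SVP to PBE0-D3(BJ)/def2-SVP//B3LYP-D3(BJ)/def2-SVP, in electronic energy in the gas phase, lowers the barrier by 1.7 kcal/mol.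

Last, the two sides of the equation: the calculation gives a reaction energy of -2.7 kcal/mol in electronic energy between the separate, relaxed molecules of the two sides at ωB97M-V/def2-TZVP//B3LYP-D3(BJ)/def2-SVP in the gas phase. On that quantity: the blind forecast of -3.0 kcal/mol for the reaction energy in electronic energy between the separate, relaxed molecules of the two sides at ωB97M-V/def2-TZVP//B3LYP-D3(BJ)/def2-SVP in the gas phase came out 0.3 kcal/mol too low, which counts as a hit.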